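`[H]/N=[C:4](\[N:8]=[CH:1]/N)[CH:2](C)[CH3:3]`

Student: How high is the barrier for this fragmentation, and how far does the number depend on the level at which it is evaluated?

Tutor: Begin with the ring of atoms in which the bonds change. At the saddle point the reacting atoms form a ring of six: C1, N8, C4, C2, C3 and H3. You can trace it in the labelled reactant, `[H]/N=[C:4](\[N:8]=[CH:1]/N)[CH:2](C)[CH3:3]`. C4 is the carbon that carries the imine nitrogen; it is bonded to N8 on one side and to C2 on the other. N8 is doubly bonded to C1, which bears an amino group. C2 carries two methyl groups, and one of them is C3 with the hydrogen H3.

Now go round the ring. C3-H3 breaks and C1-H3 forms, so the hydrogen passes from the methyl carbon to the carbon next to N8. C2-C4 breaks, and that cuts the molecule into two. C2-C3 rises to a double bond, which gives propene, `C=CC`. C4-N8 rises to a double bond and C1-N8 drops to a single bond, which leaves C4 doubly bonded to both of its nitrogens in `N=C=NCN`. Two bonds break and one bond forms in the same step.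

The saddle point and the minima on both sides of it were optimised at a single level, and each other level is a single point on those structures. Two things are open. How high is the barrier at the level of the geometries? What does each of the other levels give for the same saddle point?

One convention comes before any energy: the level is B3LYP-D3(BJ)/def2-SVP in the gas phase and the energies are given in electronic energy, unless something else is named; a barrier is counted from the minimum at the reactant end of the path.

For the barriers, the barrier in electronic energy above the minimum at the reactant end of the path in the gas phase, always with the saddle point and the minima on both sides as optimised at B3LYP-D3(BJ)/def2-SVP, comes to 67.7 kcal/mol at B3LYP-D3(BJ)/def2-SVP, 68.2 kcal/mol at B3LYP/def2-SVP, 72.4 kcal/mol at M06-2X/def2-TZVP and 74.5 kcal/mol at ωB97M-V/def2-TZVP.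

The reaction energies deserve a paragraph of their own. The geometry's own level yields a reaction energy of 31.3 kcal/mol in electronic energy between the minima at the two ends of the path at B3LYP-D3(BJ)/def2-SVP in the gas phase. The calculation also finds a reaction energy of 29.0 kcal/mol in electronic energy between the minima at the two ends of the path at B3LYP/def2-SVP//B3LYP-D3(BJ)/def2-SVP in the gas phase. Next stands a reaction energy of 30.2 kcal/mol in electronic energy between the minima at the two ends of the path at M06-2X/def2-TZVP//B3LYP-D3(BJ)/def2-SVP in the gas phase. The remaining single point has a reaction energy of 31.6 kcal/mol in electronic energy between the minima at the two ends of the path at ωB97M-V/def2-TZVP//B3LYP-D3(BJ)/def2-SVP in the gas phase.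

Now the shifts of the barrier against the geometry's own level, in the same order of levels. In electronic energy in the gas phase, the change from B3LYP-D3(BJ)/def2-SVP to B3LYP/def2-SVP//B3LYP-D3(BJ)/def2-SVP moves the barrier, counted from the minimum at the reactant end of the path, by 0.6 kcal/mol, which counts as about the same. In electronic energy in the gas phase, the change from B3LYP-D3(BJ)/def2-SVP to M06-2X/def2-TZVP//B3LYP-D3(BJ)/def2-SVP raises the barrier, counted from the minimum at the reactant end of the path, by 4.7 kcal/mol. In electronic energy in the gas phase, the change from B3LYP-D3(BJ)/def2-SVP to ωB97M-V/def2-TZVP//B3LYP-D3(BJ)/def2-SVP raises the barrier, counted from the minimum at the reactant end of the path, by 6.8 kcal/mol.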